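Let us put the step on the board and read it slowly: `COc1ccc(/[CH:3]=[CH:6]/[C:2](C)=[N+:4]=[N-:7])cc1>>COc1ccc([C@H:3]2[CH:6]=[C:2](C)[N:4]=[N:7]2)cc1`. C3 carries one hydrogen and a phenyl ring with a methoxy group para to the chain. C6 carries one hydrogen and links C3 to C2. C2 bears a methyl group and the diazo unit, which runs from N4 to the terminal N7, with N4 formally positive and N7 formally negative. Now we look at the right-hand side. The new bond is C3-N7, and it joins the far end of the chain to the far end of the diazo unit. The product holds a ring of five atoms, three carbons and two nitrogens. As drawn, C3-C6 drops to a single bond, C6-C2 rises to a double bond and C2-N4 drops to a single bond.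

The step drawn here, read from left to right, is a 1,5-electrocyclisation of a vinyldiazo compound to a 3H-pyrazole.

So we have our questions. How high is the barrier of this step? When we say "the barrier", which number do we mean, and what else can stand beside it for the same saddle point? And where does the step lead?

We need a convention before we write any energy on the board: the level is ωB97M-V/def2-TZVP//B3LYP-D3(BJ)/def2-SVP in the gas phase, the energies are given in electronic energy and a barrier is counted from the minimum at the reactant end of the path, unless something else is named. For this step we write down a 22.2 kcal/mol barrier at ωB97M-V/def2-TZVP//B3LYP-D3(BJ)/def2-SVP in the gas phase, in electronic energy, above the minimum at the reactant end of the path.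

Next we hold the structures still and exchange only the method behind the energy. Keeping the structures of the saddle point and of the minima on both sides as B3LYP-D3(BJ)/def2-SVP gave them, the barrier in electronic energy above the minimum at the reactant end of the path in the gas phase is 21.8 kcal/mol at B3LYP-D3(BJ)/def2-SVP, 21.1 kcal/mol at PBE0-D3(BJ)/def2-TZVP, 24.1 kcal/mol at ωB97X-D/def2-SVP and 22.2 kcal/mol at ωB97M-V/def2-TZVP.

How does each method compare with the one that produced the geometries? We take the pairs one at a time. With B3LYP-D3(BJ)/def2-SVP as the reference, PBE0-D3(BJ)/def2-TZVP//B3LYP-D3(BJ)/def2-SVP moves the barrier, counted from the minimum at the reactant end of the path, by no more than 0.7 kcal/mol, in electronic energy in the gas phase: the two values count as about the same. On to the second pair: with B3LYP-D3(BJ)/def2-SVP as the reference, ωB97X-D/def2-SVP//B3LYP-D3(BJ)/def2-SVP gives a barrier, counted from the minimum at the reactant end of the path, that is 2.3 kcal/mol higher, in electronic energy in the gas phase.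

That leaves the far end of the path, the ring itself. The step shows a reaction energy of -3.2 kcal/mol at B3LYP-D3(BJ)/def2-SVP in the gas phase, in electronic energy, between the minima at the two ends of the path. It has a reaction energy of -13.7 kcal/mol at ωB97M-V/def2-TZVP//B3LYP-D3(BJ)/def2-SVP in the gas phase, in electronic energy, between the minima at the two ends of the path.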